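The bonds that have to be made and broken are read from the labelled reaction `CO[C:4]1=[C:1](C(F)(F)F)[C@H:9]2CC[C@@H:7]1[C:5]2=[O:8]>>CO[C:4]1=[CH:7]CC[CH:9]=[C:1]1C(F)(F)F.[C-:5]#[O+:8]`. As drawn, from left to right, this step is a cheletropic loss of carbon monoxide from a cyclic ketone to a diene. Two bonds break, C9-C5 and C7-C5, and no bond forms between atoms that were unconnected in the reactant. The reactant `CO[C:4]1=[C:1](C(F)(F)F)[C@H:9]2CC[C@@H:7]1[C:5]2=[O:8]` is a bridged bicyclic ketone. Its six-membered carbon ring runs through C4, C1, C9, two methylene carbons and C7, and the carbonyl carbon C5 spans that ring as a one-atom bridge between C7 and C9. C7 and C9 are the bridgeheads. Each bears one hydrogen and is bonded to one of the two methylene carbons, which are joined to each other. C7 is also bonded to C4, and C9 to C1. C4 and C1 share the one carbon-carbon double bond of the reactant; C4 bears a methoxy group and C1 a trifluoromethyl group. C5 bears only O8 beyond its bonds to the two bridgeheads. With C9-C5 and C7-C5 broken, C5 and O8 depart as `[C-:5]#[O+:8]`, in which C5-O8, a double bond in the ketone, is drawn as a triple bond. In the ring, C9-C1 rises to a double bond, C4-C7 rises to a double bond, and C1-C4 drops to a single bond. The diene `CO[C:4]1=[CH:7]CC[CH:9]=[C:1]1C(F)(F)F` has lost the bridge, and what is new in it is a pair of ring double bonds joined through C1-C4, with the methoxy and trifluoromethyl groups on the two inner carbons of the diene. Counted from the reactant at its lowest located minimum: electronic energies, gas phase, geometries from B3LYP-D3(BJ)/def2-SVP throughout. This step's barrier is 34.1 kcal/mol at B3LYP-D3(BJ)/def2-SVP and 37.1 kcal/mol at ωB97M-V/def2-TZVP: it moves by +3.0 kcal/mol. For that change the class's median is +2.5 kcal/mol over 378 steps computed alike; eight of ten lie between +1.2 kcal/mol and +3.4 kcal/mol; this step lies inside that span. For a next step of this class computed alike: add the class's median to the barrier at B3LYP-D3(BJ)/def2-SVP and allow for 1.3 kcal/mol: so near the sum came to the barrier at ωB97M-V/def2-TZVP in eight of ten or more of these steps. For this step the sum is 36.6 kcal/mol and the barrier at ωB97M-V/def2-TZVP 37.1 kcal/mol: 0.5 kcal/mol apart, within the allowance.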